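Note to self, start from the drawing and the groups at the reacting atoms in `C/[C:9](O)=[C:1](\O)[C:2](N)=[O:8]>>C[C:9]1(O)[O:8][C:2](N)=[C:1]1O`. A carbon-oxygen bond forms, a carbon-carbon single bond becomes a double bond, a carbon-carbon double bond becomes a single bond and a carbon-oxygen double bond becomes a single bond: this step and the other members of its class, steps that start from one molecule, taken from a public data set and computed anew, share this pattern of bonds. In the steps of one class the same bonds change and the same ones share an atom; the members have at most 8 non-hydrogen atoms. The reactant is an open chain of four carbons, with a methyl group at one end and an amide group at the other. C9 carries that methyl group and a hydroxyl group, and it is double-bonded to C1. C1 carries another hydroxyl group, so each carbon of the C1-C9 double bond bears a hydroxyl group. Next to C1 stands C2, the amide carbon, which carries an amino group and is double-bonded to O8. Read as a chain, the reacting atoms run C9, C1, C2, O8, with a double bond at each end and a single bond in the middle. The two ends of this chain join: C9-O8 forms. C1-C9 drops to a single bond, C1-C2 rises to a double bond, and C2-O8 drops to a single bond. At the saddle point the reacting atoms form a ring of four atoms. The product has a new four-membered ring with one oxygen in it. C9 now bears methyl, hydroxyl, O8 and C1, all through single bonds, while O8 links C9 and C2, and C2 bears the amino group beside its ring bonds.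
In this class one molecule passes through the saddle point; level, geometries and harmonic frequencies: B3LYP-D3(BJ)/def2-SVP, gas phase; both barriers count from the minimum at the reactant end of the path. No vibration is ever at rest; what all of them keep at absolute zero is the zero-point energy, and its change enters the barrier. For this step the calculation gives 53.8 kcal/mol in electronic energy and 52.6 kcal/mol with zero-point energy: its correction is -1.2 kcal/mol. -0.9 kcal/mol is the median correction over 108 of the class's steps, and -1.6 kcal/mol to -0.3 kcal/mol holds four in five of them; the step told here lies inside that range. The rule to carry over: electronic barrier less 0.9 kcal/mol gives the barrier with zero-point energy, within 0.7 kcal/mol for at least four in five counted steps. Checked on this step itself: 52.9 kcal/mol from the rule, 52.6 kcal/mol from the calculation, a distance of 0.3 kcal/mol, inside the margin.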